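`C[C:3](=O)[OH:6].N[N:2]=[CH2:7]`

Two bonds have to be made, and one has to go: C3-C7 forms, O6-N2 forms, and C3-O6 breaks. The partners are `C[C:3](=O)[OH:6]` and `N[N:2]=[CH2:7]`, and the product is `C[C:3](=O)[CH2:7][N:2](N)[OH:6]`.

What do the drawn structures say about these atoms? In the acid, C3 is the carbonyl carbon and carries the hydroxyl oxygen O6. In the other molecule, the methylene carbon C7 is doubly bonded to N2, which also bears an amino group. In the product the acetyl carbon C3 is attached to C7, and the hydroxyl group sits on N2. C7-N2 drops to a single bond.

What shape does the saddle point take? C3, O6, N2 and C7 are the reacting atoms, and at the saddle point they form a ring of four atoms. The hydroxyl group passes from carbon to nitrogen across this ring while the carbon-carbon bond closes on its other side.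

How are the energies counted? The convention comes once: unless something else is named, an energy here is an electronic energy at B3LYP-D3(BJ)/def2-SVP in the gas phase, and a barrier is counted from the separated molecules. The saddle point and the minima on both sides were optimised at B3LYP-D3(BJ)/def2-SVP, and every other level is a single point on those geometries.

How high is the barrier at the geometry's own level? The calculation gives a barrier of 62.0 kcal/mol in electronic energy above the separated molecules at B3LYP-D3(BJ)/def2-SVP in the gas phase.

What do the other levels give for the same climb? Next comes a barrier of 67.1 kcal/mol in electronic energy above the separated molecules at B3LYP/def2-SVP//B3LYP-D3(BJ)/def2-SVP in the gas phase. Then the calculation gives a barrier of 72.1 kcal/mol in electronic energy above the separated molecules at M06-2X/def2-TZVP//B3LYP-D3(BJ)/def2-SVP in the gas phase. The remaining level yields a barrier of 68.4 kcal/mol in electronic energy above the separated molecules at ωB97M-V/def2-TZVP//B3LYP-D3(BJ)/def2-SVP in the gas phase.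

How much does the number move against the geometry's own level? In electronic energy in the gas phase, the change from B3LYP-D3(BJ)/def2-SVP to B3LYP/def2-SVP//B3LYP-D3(BJ)/def2-SVP raises the barrier, counted from the separated molecules, by 5.0 kcal/mol. In electronic energy in the gas phase, the change from B3LYP-D3(BJ)/def2-SVP to M06-2X/def2-TZVP//B3LYP-D3(BJ)/def2-SVP raises the barrier, counted from the separated molecules, by 10.0 kcal/mol. In electronic energy in the gas phase, the change from B3LYP-D3(BJ)/def2-SVP to ωB97M-V/def2-TZVP//B3LYP-D3(BJ)/def2-SVP raises the barrier, counted from the separated molecules, by 6.3 kcal/mol.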